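`O=[C:3]1[CH2:1][CH:4]=[CH:7][C@H:8](C(F)(F)F)[O:2]1>>O=[C:3]=[O:2].FC(F)(F)/[CH:8]=[CH:7]/[CH:4]=[CH2:1]`

`N#Cc1ccc([C@@H:8]2[CH:7]=[CH:4][CH2:1][C:3](=O)[O:2]2)cc1>>N#Cc1ccc(/[CH:8]=[CH:7]/[CH:4]=[CH2:1])cc1.O=[C:3]=[O:2]`

Taken from left to right as drawn, the one reaction is a retro-hetero-Diels-Alder loss of carbon dioxide from a 3,6-dihydro-2-pyranone to a diene and so is the other.

The single change between the two structures is the group on C8: a trifluoromethyl group in the trifluoromethyl member, a 4-cyanophenyl group in the 4-cyanophenyl member. On the left-hand side of each reaction stands one molecule, a six-membered ring of C3, C1, C4, C7, C8 and O2, with an oxygen outside the ring doubly bonded to C3 and a double bond between C4 and C7. On the right-hand side stand two molecules: carbon dioxide, made up of C3, O2 and the oxygen from outside the ring, and an open-chain diene running from C1 through C4 and C7 to C8. The same bonds change in both members. C1-C3 breaks and C8-O2 breaks, and these two cuts divide the ring into the two molecules. C1-C4 rises to a double bond, C7-C8 rises to a double bond and O2-C3 rises to a double bond, while C4-C7 drops to a single bond. On the left-hand side the changed group is bonded directly to C8, the ring carbon that also carries O2, an atom of a breaking bond. On the right-hand side it is bonded to the same C8, now the end of the diene opposite the methylene end C1. The trifluoromethyl member attaches through the carbon bearing the three fluorines; the 4-cyanophenyl member attaches through a carbon of the benzene ring, with the cyano group on the opposite carbon of that ring.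

Either member's reaction energy is a difference between the separate, relaxed molecules of the two sides: right-hand side less left-hand side; in the solvent model no structure is relaxed again: reactants and products stand as optimised in the gas phase; the four reaction energies are electronic energies, computed at B3LYP-D3(BJ)/def2-SVP; a difference of 1.0 kcal/mol or less is too close to call; above that, the lower reaction energy is the more negative or less positive one.

The trifluoromethyl member's reaction energy in the gas phase amounts to 0.7 kcal/mol, the 4-cyanophenyl member's to -4.7 kcal/mol, so that the 4-cyanophenyl member lies 5.4 kcal/mol lower.

Taken in a conductor-like polarizable continuum model of acetonitrile, the reaction energy is 3.2 kcal/mol in the trifluoromethyl member's case and -1.5 kcal/mol in the 4-cyanophenyl member's; the difference comes to 4.7 kcal/mol, and the lower value belongs to the 4-cyanophenyl member.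

Run the 4-cyanophenyl member's reaction forwards and the trifluoromethyl member's backwards, on paper: the energy of that exchange is the 4-cyanophenyl member's reaction energy less the trifluoromethyl member's.

Between the gas phase and the conductor-like model of acetonitrile the shifts in reaction energy are +2.5 kcal/mol for the trifluoromethyl member, +3.2 kcal/mol for the 4-cyanophenyl member; that takes the difference from -5.4 kcal/mol to -4.7 kcal/mol: a change of 0.7 kcal/mol.

The count for this class covers 300 pairs built from 247 reactions: a pair's difference changes by a median of 0.5 kcal/mol, against 3.2 kcal/mol for a reaction energy alone, both as sizes; in eight pairs out of ten the change is 1.0 kcal/mol or less; of 215 pairs with a lower member in the gas phase, that member is still the lower in the conductor-like model of acetonitrile in 198, the other one in 1, and the call is too close in 16; this pair was itself counted.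

In the case of one more pair from this class, no correction is applied: the difference in the gas phase is taken over in the conductor-like model of acetonitrile, and eight times out of ten that misses by 1.0 kcal/mol or less; of the 215 ranked pairs the ranking survives in 198; the 0.5 kcal/mol of a difference compares with 3.2 kcal/mol for a reaction energy on its own: at least double; the accuracy of the continuum model is not what these counts test.

This pair: a change of 0.7 kcal/mol in the difference, within the 1.0 kcal/mol that covers eight pairs in ten; and the 4-cyanophenyl member keeps the lower reaction energy from the gas phase to the conductor-like model of acetonitrile.

How often such an estimate holds was counted on some computed cases of the class; for further cases it may hold less often.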